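The bonds that have to be made and broken in `COc1ccc([C:2]2=[CH:8][C@H:9](C)[N:6]=[N:4][CH2:7]2)cc1>>COc1ccc([C:2](/[CH:8]=[CH:9]\C)=[CH2:7])cc1.[N:6]#[N:4]` all lie among C2, C8, C9, N6, N4 and C7: C9-N6 and C7-N4 break, and the other changes are changes of bond order between atoms that are already joined. The step drawn here, read from left to right, is a retro-Diels-Alder loss of dinitrogen from a 3,6-dihydropyridazine to a diene.

The reactant `COc1ccc([C:2]2=[CH:8][C@H:9](C)[N:6]=[N:4][CH2:7]2)cc1` is a ring of six atoms, which run C2, C8, C9, N6, N4, C7 and back to C2. Its two double bonds are C8-C2 and N4-N6, and they stand on opposite sides of the ring. C2 bears a para-methoxyphenyl group. C8 bears one hydrogen. C9 is a stereocentre and bears a methyl group and one hydrogen. C7 is a methylene group that links C2 to N4. The two nitrogens carry no substituent and are joined to each other and to one ring carbon each.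

C9-N6 breaks and C7-N4 breaks, and this opens the ring at both ends of the nitrogen pair. N4-N6 rises to a triple bond, and the pair leaves as `N#N`. C9-C8 rises to a double bond, C2-C7 rises to a double bond, and C8-C2 drops to a single bond. The organic product `[CH2:7]=[C:2](/[CH:8]=[CH:9]\C)c1ccc(OC)cc1` is an open-chain diene with a terminal methylene at C7, and as drawn its methyl group and C2 stand cis across C9-C8. The stereocentre at C9 is gone. The para-methoxyphenyl group stays on C2, unchanged.

Gas phase, electronic energies, barriers from the reactant at its lowest located minimum; the geometries come from B3LYP-D3(BJ)/def2-SVP. +1.2 kcal/mol: by so much this step's barrier moves from M06-2X/def2-TZVP, 17.3 kcal/mol, to ωB97M-V/def2-TZVP, 18.5 kcal/mol. That move has a median of +1.1 kcal/mol in its class (326 steps computed alike) and runs from +0.9 kcal/mol to +1.5 kcal/mol in eight of ten: this step lies inside that span. What to allow for on a next step of this class computed alike: 0.4 kcal/mol around the barrier at M06-2X/def2-TZVP with the class's median added, as in eight of ten or more of these steps. On this step itself 17.3 kcal/mol with the median added gives 18.4 kcal/mol, 0.1 kcal/mol from the 18.5 kcal/mol at ωB97M-V/def2-TZVP: within that allowance.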